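`C[c:5]1[n:7][n:2][cH:9][n:8][n:4]1.CC(=O)N(C)[C:3](C)=[CH2:1]`

All right, let us stand at the board and read what is drawn. In the six-membered ring with its four nitrogens, C5 carries a methyl group and C9 carries a hydrogen. C5 has N4 and N7 as neighbours, and C9 has N2 and N8. On the other partner, C3 carries a methyl group and a nitrogen, and that nitrogen bears a methyl group and an acetyl group. C1 is a bare methylene end.

We write the whole step out: `C[c:5]1[n:7][n:2][cH:9][n:8][n:4]1.CC(=O)N(C)[C:3](C)=[CH2:1]>>CC(=O)N(C)[C@:3]1(C)[C@H:9]2[N:2]=[N:7][C@:5](C)([N:4]=[N:8]2)[CH2:1]1`

Two bonds form, C5-C1 and C9-C3. C1-C3 drops to a single bond, while N7-N2 and N4-N8 each rise to a double bond.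

As drawn, from left to right, this step is a Diels-Alder reaction of an azine with an alkene.

What would we guess from the drawing alone? One would expect the four ring nitrogens to pull electron density from C5 and C9. The forecaster reasoned that the nitrogen on C3 should push density into the double bond. It thought the acetyl group would temper that donation somewhat. A good match of the two partners should bring the barrier below that of a plain alkene. The forecaster argued that the quaternary C3 and the ring stabilization given up should work against this.

The forecaster expected the adduct to lie downhill because two strong carbon-carbon single bonds replace two pi bonds. It thought the ring had only weak stabilization to lose. The new bicycle and its quaternary centers should limit that gain.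

We need one convention on the board: the level is ωB97M-V/def2-TZVP//B3LYP-D3(BJ)/def2-SVP in the gas phase and the energies are given in electronic energy, unless something else is named; a barrier is counted from the separated molecules.

Now the saddle point. The calculation gives a barrier of 14.7 kcal/mol in electronic energy above the separated molecules at ωB97M-V/def2-TZVP//B3LYP-D3(BJ)/def2-SVP in the gas phase.

The blind forecast of 14.0 kcal/mol for the barrier in electronic energy above the separated molecules at ωB97M-V/def2-TZVP//B3LYP-D3(BJ)/def2-SVP in the gas phase was 0.7 kcal/mol too low, which counts as a hit.

Let us turn to the level of theory. Keeping the structures of the saddle point and of the minima on both sides as B3LYP-D3(BJ)/def2-SVP gave them, the barrier in electronic energy above the separated molecules in the gas phase is 9.4 kcal/mol at B3LYP-D3(BJ)/def2-SVP, 14.5 kcal/mol at M06-2X/def2-TZVP, 5.9 kcal/mol at PBE0-D3(BJ)/def2-SVP, 14.4 kcal/mol at ωB97X-D/6-311+G(d,p) and 14.7 kcal/mol at ωB97M-V/def2-TZVP.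

We then write down the shifts one at a time, each counted against the level that made the geometries. Going from B3LYP-D3(BJ)/def2-SVP to M06-2X/def2-TZVP//B3LYP-D3(BJ)/def2-SVP, in electronic energy in the gas phase, raises the barrier, counted from the separated molecules, by 5.2 kcal/mol. Next on the board, going from B3LYP-D3(BJ)/def2-SVP to ωB97X-D/6-311+G(d,p)//B3LYP-D3(BJ)/def2-SVP, in electronic energy in the gas phase, raises the barrier, counted from the separated molecules, by 5.0 kcal/mol. Last in this column, going from B3LYP-D3(BJ)/def2-SVP to PBE0-D3(BJ)/def2-SVP//B3LYP-D3(BJ)/def2-SVP, in electronic energy in the gas phase, lowers the barrier, counted from the separated molecules, by 3.5 kcal/mol.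

Continuum media come at the end, with two solvents and two models for each. We begin with the first solvent. Going from the gas phase to a conductor-like polarizable continuum model of acetonitrile at B3LYP-D3(BJ)/def2-SVP, in electronic energy, moves the barrier, counted from the separated molecules, by 0.2 kcal/mol, which counts as about the same. With its second model, going from the gas phase to the SMD (solvation model based on density) continuum model of acetonitrile at B3LYP-D3(BJ)/def2-SVP, in electronic energy, moves the barrier, counted from the separated molecules, by 0.8 kcal/mol, which counts as about the same.

The other solvent gets its own two lines. Going from the gas phase to a conductor-like polarizable continuum model of toluene at B3LYP-D3(BJ)/def2-SVP, in electronic energy, moves the barrier, counted from the separated molecules, by 0.1 kcal/mol, which counts as about the same. On the line beneath it, going from the gas phase to the SMD (solvation model based on density) continuum model of toluene at B3LYP-D3(BJ)/def2-SVP, in electronic energy, raises the barrier, counted from the separated molecules, by 2.6 kcal/mol.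

Now, where does the step lead? We record a reaction energy in electronic energy between the separate, relaxed molecules of the two sides at ωB97M-V/def2-TZVP//B3LYP-D3(BJ)/def2-SVP in the gas phase that comes to -22.4 kcal/mol.

The blind forecast of -28.0 kcal/mol for the reaction energy in electronic energy between the separate, relaxed molecules of the two sides at ωB97M-V/def2-TZVP//B3LYP-D3(BJ)/def2-SVP in the gas phase was 5.6 kcal/mol too low.

We also record a reaction energy in electronic energy between the minima at the two ends of the path at ωB97M-V/def2-TZVP//B3LYP-D3(BJ)/def2-SVP in the gas phase that comes to -10.8 kcal/mol.

The board also holds a reaction energy in electronic energy between the minima at the two ends of the path at B3LYP-D3(BJ)/def2-SVP in the gas phase that comes to -4.5 kcal/mol.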